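`c1ccc(/[CH:5]=[CH:9]/[CH2:3][SiH3:2])nc1>>c1ccc([C@H:5]([SiH3:2])[CH:9]=[CH2:3])nc1`

`FC(F)(F)c1ccc(/[CH:5]=[CH:9]/[CH2:3][SiH3:2])cc1>>FC(F)(F)c1ccc([C@@H:5]([CH:9]=[CH2:3])[SiH3:2])cc1`

The two reactions drawn here belong to one class: read from left to right, each is a 1,3-silyl shift of an allylsilane.

The three-carbon chain and the silyl group on it are the same in both reactions. In the 2-pyridyl member and the 4-(trifluoromethyl)phenyl member alike, the starting material has a silicon atom, Si2, carrying three hydrogens and sitting on the methylene carbon C3; C3 is joined to C9, and C9 is double-bonded to C5, which carries the ring. The same changes happen in both: the Si2-C5 bond forms and the Si2-C3 bond breaks, C3-C9 rises to a double bond and C9-C5 drops to a single bond. What differs is the group on C5, so it sits directly on an atom that takes on the new bond to silicon. In the 2-pyridyl member that group is a pyridine ring, joined to C5 through the ring carbon next to the ring nitrogen. In the 4-(trifluoromethyl)phenyl member it is a benzene ring, with the trifluoromethyl group on the ring carbon opposite the one joined to C5. The atoms of both rings keep their bonds as drawn. Each product has C5 bearing a hydrogen, the silyl group, the ring and a vinyl group made up of C9 and C3, with C3 now a terminal methylene, and C5 is a stereocentre.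

Every barrier below is an electronic energy in the gas phase; both levels use one set of geometries, optimised at B3LYP-D3(BJ)/def2-SVP; gaps of 1.0 kcal/mol or less are left uncalled; either member's barrier starts from the reactant at its lowest located minimum.

At B3LYP-D3(BJ)/def2-SVP the calculation gives 45.2 kcal/mol for the 2-pyridyl member and 47.5 kcal/mol for the 4-(trifluoromethyl)phenyl member: the two lie 2.3 kcal/mol apart, and the 2-pyridyl member has the lower barrier.

At B3LYP-D3(BJ)/def2-TZVP the barrier is 44.1 kcal/mol for the 2-pyridyl member and 46.2 kcal/mol for the 4-(trifluoromethyl)phenyl member; between the two lies a gap of 2.1 kcal/mol, the 2-pyridyl member being the lower.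

Going from B3LYP-D3(BJ)/def2-SVP to B3LYP-D3(BJ)/def2-TZVP, the barrier of the 2-pyridyl member moves by -1.1 kcal/mol, that of the 4-(trifluoromethyl)phenyl member by -1.3 kcal/mol; with its sign, as the 4-(trifluoromethyl)phenyl member's barrier less the 2-pyridyl member's, the gap reads +2.3 kcal/mol and then +2.1 kcal/mol: a move of 0.2 kcal/mol.

Among 257 counted pairs that 198 reactions of the class form, the sizes of the moves have these medians: 1.3 kcal/mol for a barrier, 0.1 kcal/mol for a gap; for eight of ten gaps the move is 0.4 kcal/mol or less; taken over the 166 pairs whose gap is called at B3LYP-D3(BJ)/def2-SVP: the same order at B3LYP-D3(BJ)/def2-TZVP in 157, the other order in none, too close to call in 9; this pair is one of those counted.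

With a further pair of the class in view, the gap at B3LYP-D3(BJ)/def2-SVP carries over to B3LYP-D3(BJ)/def2-TZVP as it is, within 0.4 kcal/mol in eight cases of ten; the barriers themselves move at least twice as far: 1.3 kcal/mol in the median against 0.1 kcal/mol; these numbers leave aside how near either level comes to the truth.

Worked on this pair: a move of 0.2 kcal/mol, within the allowance of 0.4 kcal/mol; the 2-pyridyl member has the lower barrier at B3LYP-D3(BJ)/def2-SVP and at B3LYP-D3(BJ)/def2-TZVP alike: the order holds.

How often such an estimate holds was counted on some computed cases of the class; for further cases it may hold less often.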